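`O=S(=O)(c1ccccc1)[CH:2]=[N+:4]=[N-:6].CS[C:1]#[CH:5]`

Student: What happens along the path when this diazo compound meets this alkyne?

Tutor: Start with the ring of five atoms in which the bonds change: C2, N4 and N6 from the diazo compound, C5 and C1 from the alkyne. Here is the step as drawn: `O=S(=O)(c1ccccc1)[CH:2]=[N+:4]=[N-:6].CS[C:1]#[CH:5]>>CS[C:1]1=[CH:5][C@@H:2](S(=O)(=O)c2ccccc2)[N:4]=[N:6]1`. As drawn, from left to right, this step is a 1,3-dipolar cycloaddition of a diazo compound to an alkyne.

Let us read the left side slowly. In the diazo compound, C2 carries the phenylsulfonyl group and one hydrogen, and it is doubly bonded to N4, which has the formal plus charge; N6, at the other end of the chain, has the formal minus charge. In the alkyne, C1 carries the methylthio group through its sulfur atom, C5 carries one hydrogen, and the two are joined by a triple bond.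

Now the right side. Two bonds form: C2-C5 and N6-C1. These close the ring. C2-N4 drops to a single bond, and C5-C1, triple on the left, is a double bond on the right. C2 keeps its sulfonyl group and its hydrogen, and C1 keeps the methylthio group.

Two conventions come in here, for the numbers along the path. Barriers are counted from the complex of the two partners; unless something else is named they are given in electronic energy, in the gas phase, at B3LYP-D3(BJ)/def2-SVP. The bond orders are of Wiberg's kind, in the IAO basis.

Look at C2-C5 and N6-C1. 3% into the stretch of the path in which the bonds change, the electronic energy at B3LYP-D3(BJ)/def2-SVP in the gas phase stands at 9.7 kcal/mol above the complex of the two partners; C2-C5 is 2.53 Å long (bond order 0.08), N6-C1 is 2.71 Å long (0.05).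

Where does the transition state lie? The transition state comes at 29% of the stretch of the path in which the bonds change. Judged by how far the bond changes have come, the transition state is early. The climb to it comes out as a barrier in electronic energy above the complex of the two partners at B3LYP-D3(BJ)/def2-SVP in the gas phase that comes to 15.2 kcal/mol. Beside that stands a barrier in electronic energy above the complex of the two partners at ωB97M-V/def2-TZVP//B3LYP-D3(BJ)/def2-SVP in the gas phase that comes to 18.9 kcal/mol.

Do C2-C5 and N6-C1 change together, or one after the other? Along the path C2-C5 changes before N6-C1. For each bond on its own, C2-C5 is half changed at 40% of the stretch of the path in which the bonds change, and N6-C1 is half changed at 57% of that stretch. Along the path the bonds change in one stage.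

Now return to C2-C5 and N6-C1. 77% into the stretch of the path in which the bonds change, the electronic energy at B3LYP-D3(BJ)/def2-SVP in the gas phase stands at 20.1 kcal/mol below the complex of the two partners; C2-C5 is 1.56 Å long (bond order 0.98), N6-C1 is 1.93 Å long (0.73). The point at 77% of that stretch is not the path's end: its energy stands 32.0 kcal/mol above the minimum at the product end of the path. The step as a whole carries a reaction energy in electronic energy between the minima at the two ends of the path at B3LYP-D3(BJ)/def2-SVP in the gas phase that comes to -52.1 kcal/mol.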